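`COC(=O)c1ccc([C@H:3]([C:4]#[CH:2])[O:9][CH:5]=[CH2:8])cc1`

A: Start at C3 in the reactant. It carries one hydrogen, the aryl ring with the methyl ester group para to it, the alkyne through C4, and O9, whose other bond runs to the vinyl group, C5 and C8. The reaction as drawn is `COC(=O)c1ccc([C@H:3]([C:4]#[CH:2])[O:9][CH:5]=[CH2:8])cc1>>COC(=O)c1ccc([CH:3]=[C:4]=[CH:2][CH2:8][CH:5]=[O:9])cc1`.

B: Which atoms stand at the two ends of the chain that reacts?

A: The methylene end C8 and the alkyne end C2, which bears a hydrogen. Count along the chain: C8, C5, O9, C3, C4, C2. Both C3 and C5 are attached to O9.

B: Which bonds must form or break?

A: C8-C2 forms and O9-C3 breaks. That is one new carbon-carbon bond and one carbon-oxygen bond lost.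

B: And the bonds between them?

A: C5-O9 rises to a double bond, so the ether oxygen becomes the aldehyde oxygen, and C8-C5 drops to a single bond. On the alkyne side, C3-C4 rises to a double bond and C4-C2 drops to a double bond, which leaves C3, C4 and C2 as an allene.

B: Does the ester group take part in any of this?

A: As drawn, it stays unchanged on the aryl ring. In the product that ring stands on the allene at C3, and C8 is a methylene link between C2 and the aldehyde carbon C5.

B: What shape do the reacting atoms take at the transition state?

A: They form a ring of six atoms: C3, C4, C2, C8, C5 and O9.

B: How high is that transition state?

A: Energies are electronic, at B3LYP-D3(BJ)/def2-SVP; the barrier is counted from the minimum at the reactant end of the path; each number in a solvent rests on single points at the gas-phase geometries and is set against the gas phase; 0.5 kcal/mol or less counts as about the same.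

B: For this step the calculation finds a barrier of 22.9 kcal/mol in the gas phase.

A: In the conductor-like model acetonitrile lowers the barrier by 0.7 kcal/mol and toluene lowers it by 0.4 kcal/mol: the second counts as about the same as in the gas phase.

B: In SMD acetonitrile lowers the barrier by 1.0 kcal/mol and toluene lowers it by 0.9 kcal/mol.

A: For each solvent the two continuum models, the conductor-like one and SMD, give barriers within 0.5 kcal/mol of each other.

B: By charge is meant the IAO charge.

A: The labelled atoms are C2, C3, C4, C5, C8 and O9, the chain from the vinyl end through the oxygen to the alkyne end, where C8-C2 forms, O9-C3 breaks, C5-O9 and C3-C4 rise to double bonds, C8-C5 drops to a single bond and C4-C2 drops to a double bond.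

B: Signs aside, the labelled atoms bear about as much charge at the transition state as at the reactant end of the path.

A: Of every 100 steps computed alike whose labelled atoms bear about as much charge, signs aside, at the transition state, acetonitrile in the conductor-like model lowers the barrier in 51, leaves it about the same in 33 and raises it in 16: this step is one of the 51 with the lower barrier; in SMD acetonitrile lowers this step's barrier.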